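`FC(F)(F)c1ccc([C:6]2=[CH:5][C@H:7]3O[C@@H:3]2[CH:4]=[CH:8]3)cc1`

C6 carries an aryl ring with a trifluoromethyl group para to the point of attachment, and its neighbour C5 carries one hydrogen. C3 and C7 are the bridgehead carbons, joined through the ring oxygen and holding one hydrogen each. C3 is bonded to C4, C7 is bonded to C8, and C4 and C8 share the second ring double bond. The step as drawn: `FC(F)(F)c1ccc([C:6]2=[CH:5][C@H:7]3O[C@@H:3]2[CH:4]=[CH:8]3)cc1>>FC(F)(F)c1ccc([C:6]#[CH:5])cc1.o1[cH:7][cH:8][cH:4][cH:3]1`

As drawn, from left to right, this step is a retro-Diels-Alder loss of an alkyne from a 7-oxanorbornadiene to a furan.

What has to change? C7-C5 and C3-C6 break. C6-C5 rises to a triple bond, C8-C4 drops to a single bond, and C7-C8 and C4-C3 rise to double bonds.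

Which way should the energy go? The forecaster reasoned that opening the bicycle and recovering the furan ring would favour fragmentation. It argued that trading two sigma bonds for two additional pi bonds would weigh against it. The forecaster concluded that the step should cost energy overall. Conjugation of the aryl ring at C6 was thought to shave something off what an unsubstituted analogue would need for the barrier.

How high is the barrier? Barriers are counted from the reactant at its lowest located minimum; unless something else is named they are given in electronic energy, in the gas phase, at ωB97M-V/def2-TZVP//B3LYP-D3(BJ)/def2-SVP. The calculation gives a 41.5 kcal/mol barrier in electronic energy above the reactant at its lowest located minimum at ωB97M-V/def2-TZVP//B3LYP-D3(BJ)/def2-SVP in the gas phase. The blind forecast of 30.0 kcal/mol for the barrier in electronic energy above the reactant at its lowest located minimum at ωB97M-V/def2-TZVP//B3LYP-D3(BJ)/def2-SVP in the gas phase came out 11.5 kcal/mol too low.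

What does the kind of energy do to that figure? Zero-point energy comes first, with a 38.7 kcal/mol barrier in electronic energy with zero-point energy above the reactant at its lowest located minimum at ωB97M-V/def2-TZVP//B3LYP-D3(BJ)/def2-SVP in the gas phase. Enthalpy comes next, with a 39.3 kcal/mol barrier in enthalpy above the reactant at its lowest located minimum at ωB97M-V/def2-TZVP//B3LYP-D3(BJ)/def2-SVP in the gas phase. The free energy stands as a 37.4 kcal/mol barrier in free energy (harmonic, 1 atm) above the reactant at its lowest located minimum at ωB97M-V/def2-TZVP//B3LYP-D3(BJ)/def2-SVP in the gas phase. The low-mode treatment gives a 37.9 kcal/mol barrier in free energy (low modes after Grimme, 1 atm) above the reactant at its lowest located minimum at ωB97M-V/def2-TZVP//B3LYP-D3(BJ)/def2-SVP in the gas phase.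

And the standard state? The standard state of a free energy says at which pressure or concentration each species is counted, and for dissolved species that is a fixed concentration. On the concentration scale the calculation has a 37.4 kcal/mol barrier in free energy (harmonic, 1 M) above the reactant at its lowest located minimum at ωB97M-V/def2-TZVP//B3LYP-D3(BJ)/def2-SVP in the gas phase. With the low modes treated as before, it has a 37.9 kcal/mol barrier in free energy (low modes after Grimme, 1 M) above the reactant at its lowest located minimum at ωB97M-V/def2-TZVP//B3LYP-D3(BJ)/def2-SVP in the gas phase.

From where is the climb counted? The minimum at the reactant end of the path is a starting point of its own, and from it the count is a 41.5 kcal/mol barrier in electronic energy above the minimum at the reactant end of the path at ωB97M-V/def2-TZVP//B3LYP-D3(BJ)/def2-SVP in the gas phase.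

Where does the step lead? The path shows a reaction energy of 9.4 kcal/mol in electronic energy between the minima at the two ends of the path at ωB97M-V/def2-TZVP//B3LYP-D3(BJ)/def2-SVP in the gas phase. The geometry level shows a reaction energy of 5.5 kcal/mol in electronic energy between the minima at the two ends of the path at B3LYP-D3(BJ)/def2-SVP in the gas phase. The products show a reaction energy of 14.4 kcal/mol in electronic energy between the separate, relaxed molecules of the two sides at ωB97M-V/def2-TZVP//B3LYP-D3(BJ)/def2-SVP in the gas phase. The blind forecast of 8.0 kcal/mol for the reaction energy in electronic energy between the separate, relaxed molecules of the two sides at ωB97M-V/def2-TZVP//B3LYP-D3(BJ)/def2-SVP in the gas phase came out 6.4 kcal/mol too low.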